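`CC(C)(C)[c:9]1[n:7][n:1][cH:3][n:10][n:6]1.CO[C:11]#[CH:8]`

Look at what sits on the reacting atoms. The ring has six atoms, four of them nitrogen. C9 carries a tert-butyl group and C3, opposite it, carries a hydrogen. On the alkyne, C11 carries the methoxy group and C8 carries a hydrogen. Here is the step as drawn: `CC(C)(C)[c:9]1[n:7][n:1][cH:3][n:10][n:6]1.CO[C:11]#[CH:8]>>CO[C:11]1=[CH:8][C@H:3]2[N:1]=[N:7][C@:9]1(C(C)(C)C)[N:6]=[N:10]2`. As drawn, from left to right, this step is a Diels-Alder reaction of an azine with an alkyne.

Which bonds change? Two bonds form, C3-C8 and C9-C11. In the drawn product, C3 and C9 are linked by three bridges: C8 and C11, N1 and N7, N10 and N6. N6-N10 rises to a double bond, and so does N7-N1. C9-N6, C9-N7, N10-C3 and N1-C3 each drop to a single bond, and C8-C11 drops from a triple to a double bond.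

What would you expect from these structures? The forecaster reasoned that the methoxy group would push electron density onto C8 and make it the more nucleophilic end of the alkyne. It thought C3 would be the more electrophilic ring carbon. The forecaster expected C3-C8 to change before C9-C11. The forecaster pictured a single stage with no intermediate. The forecaster argued that an alkyne should be a poor partner because the forming bonds must bend a linear unit, and it reasoned that the methoxy group should lower the barrier somewhat. The forecaster reasoned that forming two sigma bonds would keep the transition state from being late, and it reasoned that the bending of the alkyne would keep it from being very early, so it judged the transition state central.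

Now follow the path. Here the level is B3LYP-D3(BJ)/def2-SVP in the gas phase, energies are told in electronic energy and a barrier is measured from the complex of the two partners, save where something else is named. Bond orders are Wiberg bond orders in the IAO basis and charges are IAO charges. Keep your eye on C9-C11 and C3-C8. At 25% of the stretch of the path in which the bonds change, the electronic energy at B3LYP-D3(BJ)/def2-SVP in the gas phase is 21.9 kcal/mol above the complex of the two partners, with C9-C11 at 2.50 Å (bond order 0.13), C3-C8 at 2.25 Å (0.19).

Where does the transition state lie? The transition state comes at 37% of the stretch of the path in which the bonds change. The blind forecast that the transition state would be central does not hold: judged by how far the bond changes have come at the transition state, 29% on average (under 40% early, over 60% late), the transition state is early; the per cent of the stretch says where it lies on the way, which is another measure.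

How high is the climb? The calculation gives a barrier that comes to 26.3 kcal/mol above the complex of the two partners, in electronic energy at ωB97M-V/def2-TZVP//B3LYP-D3(BJ)/def2-SVP in the gas phase, beside a barrier that comes to 23.9 kcal/mol above the complex of the two partners, in electronic energy at B3LYP-D3(BJ)/def2-SVP in the gas phase. The blind forecast of 18.0 kcal/mol for the barrier in electronic energy above the complex of the two partners at B3LYP-D3(BJ)/def2-SVP in the gas phase turned out 5.9 kcal/mol too low.

Where do the two new bonds reach their midpoints? C3-C8 has made half of its change by 47% of the stretch of the path in which the bonds change, and C9-C11 has made half of its change by 57% of that stretch. As to the sequence of C3-C8 and C9-C11, the blind forecast that C3-C8 would change before C9-C11 along the path has the numbers leaning its way: they put C3-C8 ahead, though not by enough on every measure for a firm call. For the path as a whole, the forecast that the path would run in one stage holds: the path has a single stage.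

Then look again at C9-C11 and C3-C8. At 97% of the stretch of the path in which the bonds change, the electronic energy at B3LYP-D3(BJ)/def2-SVP in the gas phase is 26.1 kcal/mol below the complex of the two partners, with C9-C11 at 1.67 Å (bond order 0.91), C3-C8 at 1.52 Å (1.00). The point at 97% of that stretch is not the path's end: its energy stands 12.9 kcal/mol above the minimum at the product end of the path. The step has a reaction energy of -39.0 kcal/mol between the minima at the two ends of the path, in electronic energy at B3LYP-D3(BJ)/def2-SVP in the gas phase.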